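In `CC(=O)[N:6]1[CH:4]=[C:3](CC#N)[CH2:5]1>>CC(=O)/[N:6]=[CH:4]/[C:3](CC#N)=[CH2:5]` the one bond that has to be broken is N6-C5, and no bond has to be made between atoms that were not already joined. The reactant carries a four-membered ring of N6, C4, C3 and C5, with an acetyl group on N6 and a cyanomethyl group on C3; the product is an open chain, and both groups stay where they were. That ring opens when N6-C5 breaks. The remaining bonds among the ring atoms then have to be redrawn: N6-C4 rises to a double bond, C3-C5 rises to a double bond, and C4-C3 drops to a single bond. As drawn, from left to right, this step is a ring opening of N-acyl-2-azetines to N-acyl-1-azadienes.

All of this can be read from the drawing; the energies of the path are a matter for calculation. The saddle point and the minima on both sides were optimised at B3LYP-D3(BJ)/def2-SVP, in the gas phase, and each other level named below is a single point on those same geometries. Three questions are open. How high does the saddle point stand above the reactant? How much energy separates the reactant from the product? And how far do these two numbers differ from one level to the next on the same set of structures?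

Unless the sentence names something else, read every energy as electronic energy at B3LYP-D3(BJ)/def2-SVP in the gas phase and every barrier as measured from the reactant at its lowest located minimum. The passage from the ring to the open chain has a 36.9 kcal/mol barrier above the reactant at its lowest located minimum, in electronic energy at B3LYP-D3(BJ)/def2-SVP in the gas phase. Set against each other, ring and open chain show a -13.0 kcal/mol reaction energy between the reactant and the product, each at its lowest located minimum, in electronic energy at B3LYP-D3(BJ)/def2-SVP in the gas phase.

The first of the other levels changes the basis set alone. What does the same saddle point cost there? The passage through it carries a 34.3 kcal/mol barrier above the reactant at its lowest located minimum, in electronic energy at B3LYP-D3(BJ)/def2-TZVP//B3LYP-D3(BJ)/def2-SVP in the gas phase. Ring and open chain show a -15.8 kcal/mol reaction energy between the reactant and the product, each at its lowest located minimum, in electronic energy at B3LYP-D3(BJ)/def2-TZVP//B3LYP-D3(BJ)/def2-SVP in the gas phase. In electronic energy in the gas phase, the change from B3LYP-D3(BJ)/def2-SVP to B3LYP-D3(BJ)/def2-TZVP//B3LYP-D3(BJ)/def2-SVP lowers the barrier, counted from the reactant at its lowest located minimum, by 2.6 kcal/mol.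

The next level changes the functional and keeps that basis set, and the same two questions apply. The saddle point now carries a 40.3 kcal/mol barrier above the reactant at its lowest located minimum, in electronic energy at M06-2X/def2-TZVP//B3LYP-D3(BJ)/def2-SVP in the gas phase. For ring and open chain there is a -12.3 kcal/mol reaction energy between the reactant and the product, each at its lowest located minimum, in electronic energy at M06-2X/def2-TZVP//B3LYP-D3(BJ)/def2-SVP in the gas phase. In electronic energy in the gas phase, the change from B3LYP-D3(BJ)/def2-SVP to M06-2X/def2-TZVP//B3LYP-D3(BJ)/def2-SVP raises the barrier, counted from the reactant at its lowest located minimum, by 3.4 kcal/mol.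

The last level returns to the basis set of the optimisation and changes the functional once more. Here the saddle point carries a 41.7 kcal/mol barrier above the reactant at its lowest located minimum, in electronic energy at PBE0-D3(BJ)/def2-SVP//B3LYP-D3(BJ)/def2-SVP in the gas phase. Ring and open chain stand at a -6.7 kcal/mol reaction energy between the reactant and the product, each at its lowest located minimum, in electronic energy at PBE0-D3(BJ)/def2-SVP//B3LYP-D3(BJ)/def2-SVP in the gas phase. In electronic energy in the gas phase, the change from B3LYP-D3(BJ)/def2-SVP to PBE0-D3(BJ)/def2-SVP//B3LYP-D3(BJ)/def2-SVP raises the barrier, counted from the reactant at its lowest located minimum, by 4.8 kcal/mol.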